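Look at what sits on the reacting atoms in `[CH:8]#[N+:4][NH-:2].CC(=O)c1ccc([C:5]#[CH:9])cc1>>CC(=O)c1ccc(-[c:5]2[cH:8][n:4][nH:2][cH:9]2)cc1`. The step drawn here, read from left to right, is a 1,3-dipolar cycloaddition of a nitrile imine to an alkyne. What do you find on the nitrile imine? Its chain runs C8, N4, N2: C8 carries one hydrogen and a triple bond to N4, N4 carries the positive formal charge, and N2 carries the negative formal charge and one hydrogen. And on the alkyne? C9 is the terminal carbon, with one hydrogen, and C5 carries a benzene ring with an acetyl group at the position para to C5. Which bonds must form? Two: C8-C5 joins the carbon end of the nitrile imine to the ring-bearing alkyne carbon, and N2-C9 joins its nitrogen end to the terminal alkyne carbon. What becomes of the two triple bonds? C8-N4 and C5-C9, each drawn triple in its reactant, are drawn double in the product. That product is a pyrazole, a five-membered ring running C5, C8, N4, N2, C9, with the acetylphenyl group on C5. The zero of every barrier is the separated molecules; all barriers rest on electronic energies from B3LYP-D3(BJ)/def2-SVP; nothing was optimised in a solvent model: the gas-phase geometries are kept, and the energy in such a model is computed on them as they are. The barrier of this step is 6.8 kcal/mol in the gas phase, 8.7 kcal/mol in a conductor-like polarizable continuum model of acetonitrile: a change of +1.9 kcal/mol. Among the steps counted for the class, 341 in all, the shift of the barrier has +2.1 kcal/mol as its median and +1.3 kcal/mol to +3.1 kcal/mol as the span of eight in ten; this step, itself counted, lies within that span. If a further step of this class is in question, the estimate of the barrier in the conductor-like model of acetonitrile is the value in the gas phase plus 2.1 kcal/mol; that estimate has a margin of 1.0 kcal/mol (so far does the span reach from its median); no error of a continuum model is in that margin, only the spread of the shift. This step's barrier by the rule is 6.8 kcal/mol plus 2.1 kcal/mol, which is 8.9 kcal/mol, and the calculation in the conductor-like model of acetonitrile has 8.7 kcal/mol; the two lie 0.2 kcal/mol apart, inside the margin; had nothing been added, 1.9 kcal/mol would lie between the two.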